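Which bonds have to break, and which have to gain order, between the labelled atoms of `O=[N+]([O-])c1ccc(-[c:3]2[o:6][c:4](=O)[s:9][n:7]2)cc1>>O=[C:4]=[O:6].O=[N+]([O-])c1ccc([C:3]#[N+:7][S-:9])cc1`? As drawn, from left to right, this step is a loss of carbon dioxide from a 1,3,4-oxathiazol-2-one to a nitrile sulfide. Two bonds break: C3-O6 and S9-C4. Both belong to one five-membered ring, and you can walk round it: C3, O6, C4, S9, N7, and back to C3.

What does each ring atom carry in the reactant? C3 bears the aryl group, a benzene ring with a nitro group para to the ring junction, and inside the ring it is bonded to O6 and N7. C4 is the carbonyl carbon: it bears an exocyclic oxygen by a double bond and is flanked by O6 and S9. O6 is the ring oxygen, S9 the ring sulfur and N7 the ring nitrogen. Where do you find formal charges in the reactant? Only in the nitro group. S9 and N7 are bonded to each other on both sides of the arrow, and the aryl group stays on C3.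

What is left when C3-O6 and S9-C4 are broken? The ring opens in two places and comes apart into two molecules. One holds C4, O6 and the exocyclic oxygen: C4-O6 rises to a double bond, and C4 now bears two double bonds to oxygen. The other holds C3, N7 and S9 on the aryl group: C3-N7 rises to a triple bond, N7 carries a formal positive charge, and S9, now terminal, carries a formal negative charge.

Both barriers are electronic energies in the gas phase, counted from the reactant at its lowest located minimum, on geometries from B3LYP-D3(BJ)/def2-SVP. This step's barrier reads 42.3 kcal/mol at M06-2X/def2-TZVP and 43.5 kcal/mol at ωB97M-V/def2-TZVP, a move by +1.2 kcal/mol. In its class, 170 steps computed alike, the same change comes to +1.1 kcal/mol in the median and to between +0.7 kcal/mol and +1.2 kcal/mol in eight of ten: this step lies at the upper edge of that span. In eight of ten or more of these steps the class's median, added to the barrier at M06-2X/def2-TZVP, gave the barrier at ωB97M-V/def2-TZVP to within 0.4 kcal/mol: on a next step of the class computed alike allow for that much. For this step too the sum came within the allowance: 43.4 kcal/mol, 0.1 kcal/mol from its barrier at ωB97M-V/def2-TZVP; taken as it is, the barrier at M06-2X/def2-TZVP misses that at ωB97M-V/def2-TZVP by 1.2 kcal/mol; this step is itself among the 170 steps counted.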